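`CC(C)[C@H]1[C@H](C)[C@H:6]2[CH:4]=[CH:8][C@@H:2]1[C:3](=O)[O:9]2`

The bonds to settle are C2-C3 and C6-O9, both in the reactant of this step: `CC(C)[C@H]1[C@H](C)[C@H:6]2[CH:4]=[CH:8][C@@H:2]1[C:3](=O)[O:9]2>>O=[C:3]=[O:9].CC(C)[C@H]1[C@H](C)[CH:6]=[CH:4][CH:8]=[CH:2]1`. The step drawn here, read from left to right, is a retro-Diels-Alder loss of carbon dioxide from the bicyclic adduct of a 2-pyrone and an alkene. On the left stands a single molecule, a bicyclic lactone with C2 and C6 as its bridgehead carbons. Three bridges of two atoms each join these carbons. One bridge is C8 and C4, linked by a double bond. One is C3 and O9, the ester link, with C3 also holding the carbonyl oxygen. The third is a pair of ring carbons, one with an isopropyl group and one with a methyl group. C2 carries a hydrogen and is bonded to the carbon with the isopropyl group. C6 carries a hydrogen and is bonded to the carbon with the methyl group. On the right stand two molecules. One is carbon dioxide, made up of C3, O9 and the carbonyl oxygen. The other is a cyclohexadiene, a six-membered carbon ring with the isopropyl and methyl groups on neighbouring carbons. C2-C3 and C6-O9 are gone on this side. C2-C8, C4-C6 and O9-C3 each rise to a double bond, and C8-C4 drops to a single bond. The geometries come from B3LYP-D3(BJ)/def2-SVP and stay the same at both levels; electronic energies in the gas phase are used throughout; by reaction energy is meant the difference between the separate, relaxed molecules of the two sides. From M06-2X/def2-TZVP to ωB97M-V/def2-TZVP this step's reaction energy goes from -1.6 kcal/mol to 0.0 kcal/mol, a shift of +1.6 kcal/mol. Among the 384 steps counted for this class, the median shift is +1.8 kcal/mol, with eight of ten between +1.4 kcal/mol and +2.4 kcal/mol; this step is among those counted and lies inside that span. For a further step of this class, the class's rule gives its reaction energy at ωB97M-V/def2-TZVP as the one at M06-2X/def2-TZVP plus 1.8 kcal/mol, give or take 0.6 kcal/mol (how far the span above reaches from its median); that margin is on the change of level alone. For this step the rule yields -1.6 kcal/mol plus 1.8 kcal/mol, that is 0.2 kcal/mol, where ωB97M-V/def2-TZVP gives 0.0 kcal/mol, a gap of 0.2 kcal/mol, inside the margin.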